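`C/[N:1]=[N+:5](\C)[N-:4]c1cccc(F)c1.C[C:9]#[CH:7]`

The ring of reacting atoms at the saddle point has five members: N1, N5 and N4 from one molecule, C9 and C7 from the other. The step as drawn, with labels on those atoms, is `C/[N:1]=[N+:5](\C)[N-:4]c1cccc(F)c1.C[C:9]#[CH:7]>>C[N:1]1[N:5](C)[N:4](c2cccc(F)c2)[C:9](C)=[CH:7]1`. The step drawn here, read from left to right, is a 1,3-dipolar cycloaddition of an azimine to an alkyne.

Take the azimine atom by atom. It is an open chain of three nitrogens with N5 in the middle. N1 carries a methyl group and is drawn with a double bond to N5. N5 carries a methyl group of its own and the formal plus charge. N4 carries the formal minus charge and is bonded to a phenyl ring, and that ring has one fluorine at a meta position relative to N4. So all three nitrogens bear a substituent, and the two ends of the chain differ: methyl on N1, fluorophenyl on N4.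

The partner is propyne. Its triple bond is C7-C9. C7 is the terminal carbon and carries a hydrogen; C9 is the inner carbon and carries a methyl group.

Now the changes. Two bonds form, N1-C7 and N4-C9, and each joins an end of the nitrogen chain to a carbon of the alkyne. The pairing is the one drawn: the methyl-bearing N1 goes to the hydrogen-bearing C7, and the fluorophenyl-bearing N4 goes to the methyl-bearing C9. No bond is drawn as breaking. N1-N5 drops to a single bond. C7-C9 drops to a double bond. N5-N4 is drawn single on both sides.

What comes out is a closed ring of three nitrogens and two carbons, in the order N1, N5, N4, C9, C7, with the double bond between C9 and C7. The formal charges of the left side are gone: every ring nitrogen is drawn neutral. Around the product's ring the substituents read: methyl on N1, methyl on N5, fluorophenyl on N4, methyl on C9, hydrogen on C7. So the fluorophenyl group on N4 and the methyl group on C9 stand on neighbouring ring atoms, and so do the methyl groups on N1 and N5. C7 is the one ring atom that carries a hydrogen, and it is bonded to N1. The calculation followed the path from the saddle point down to both ends.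

At B3LYP-D3(BJ)/def2-SVP in the gas phase: electronic energies, counted from the complex of the two partners; a bond's progress is the share made of its change in Wiberg bond order between the path's two ends. 21.8 kcal/mol up to the saddle point, -47.3 kcal/mol from end to end of the path. The saddle point in numbers: N1-C7 2.01 Å (bond order 0.41) and N4-C9 2.24 Å (bond order 0.30). The 158 steps of its class, computed alike, have a median of 30% for how far the two forming bonds have come at the saddle point, and eight of ten lie between 28% and 32%; here it is 34% on the mean: this step lies over the upper end of that span. Halved at the median of their reaction energies, -51.5 kcal/mol, these steps show a median of 29% at the saddle points of the more downhill half and of 30% in the other half: within a point of each other: in this class the two halves do not part; this step is of the less downhill half. From class to class: of the 87 classes computed alike, the third whose median reaction energies are the most downhill (-107.9 kcal/mol to -31.5 kcal/mol) has its classes' saddle points at a median of 27%, the middle third 39%, the third at the uphill end (-9.5 kcal/mol to +39.7 kcal/mol) 51%; this step's class, at -51.5 kcal/mol, is of the first third; for related steps textbooks know this direction, the more downhill the earlier the saddle point, as the Hammond postulate. Within 2 points of the median of this step's class: there lie eight of ten or more of its steps, and so much a next step of the class has to allow for.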